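Two bonds have to break in `O=[C:2]1[O:7][CH2:3][CH:5]=[CH:6][C@@H:1]1c1ncco1>>O=[C:2]=[O:7].c1coc(/[CH:1]=[CH:6]/[CH:5]=[CH2:3])n1`: C1-C2 and C3-O7. As drawn, from left to right, this step is a retro-hetero-Diels-Alder loss of carbon dioxide from a 3,6-dihydro-2-pyranone to a diene.

Reactant, for my own reference: a six-membered lactone with one carbon-carbon double bond in the ring. Walking round it as drawn: C2 is the carbonyl carbon, bonded to C1 and to the ring oxygen O7. O7 goes on to the methylene carbon C3, and C3 is bonded to C5. C5 and C6 share the ring's double bond, and C6 is bonded to C1.

Now what sits on these atoms. C1 carries one hydrogen and an oxazole ring, attached through the oxazole carbon that stands between that ring's nitrogen and oxygen. C1 is also the stereocentre of the reactant, with the carbonyl carbon C2 on one side and the alkene carbon C6 on the other. C3 carries two hydrogens and has the ring oxygen O7 as its neighbour. C5 and C6 carry one hydrogen each and nothing else. C2 has no hydrogen; its exocyclic oxygen stays on it throughout.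

Products: carbon dioxide is C2 with O7 and the carbonyl oxygen. The other product is a chain of four carbons, C1, C6, C5 and C3, with the oxazole ring on C1 and a bare methylene end at C3.

Bookkeeping on the remaining ring bonds. C1-C6 rises to a double bond. C5-C3 rises to a double bond. O7-C2 rises to a double bond. C6-C5 drops to a single bond. So every bond of the drawn ring changes: two break, three gain an order, one gives one up.

The oxazole ring appears unchanged on both sides of the arrow, still attached to C1. The stereocentre is gone in the diene, where C1 carries the oxazole ring, one hydrogen and the double bond to C6.

How far a bond has come means the share that it has made of its change in Wiberg bond order between the path's two ends; energies are electronic, at B3LYP-D3(BJ)/def2-SVP, in the gas phase, counted from the minimum at the reactant end of the path. This step's barrier is 34.9 kcal/mol and its reaction energy -8.6 kcal/mol. The saddle point in numbers: C1-C2 1.87 Å (bond order 0.52) and C3-O7 2.05 Å (bond order 0.34). At the saddle point the two breaking bonds have come 53% of their way on the mean; its class, 409 steps computed alike, has a median of 53%, with eight of ten from 50% to 56%: this step lies inside that span. Cut in two at their median reaction energy, -0.4 kcal/mol, these steps stand so: the half with the lower reaction energies has its saddle points at a median of 53%, the other half at 54%: within a point of each other: in this class the two halves do not part; this step is of the half with the lower reaction energies. Three classes computed alike, in the order of their median reaction energies, each with that median and with the median of how far the bonds have come at its saddle points: 205 steps of the kind a 1,3-dipolar cycloaddition of a nitrile sulfide to an alkyne: -75.4 kcal/mol, 18%; 36 steps of the kind a transfer of two hydrogens from an amine borane to an imine: -19.1 kcal/mol, 38%; this step's own class, 409 steps: -0.4 kcal/mol, 53%. In 0 of every 100 steps of this step's class the bond that stands in C1-C2's place is further along at the saddle point than the one in C3-O7's, in 100 the other way round; in 0 the two are level or no call can be made; in this step C3-O7 is the further along. Within 3 points of the median of this step's class: there lie eight of ten or more of its steps, and so much a next step of the class has to allow for.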